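The question is how high the barrier of the step `CC[C:5](=[O:8])/[CH:6]=[C:1](/C)[O:3][SiH3:7]>>CC/[C:5]([O:8][SiH3:7])=[CH:6]/[C:1](C)=[O:3]` lies, how long the two changing silicon-oxygen contacts are at the transition state, and what that transition state looks like.

Seeing the two structures, one would expect silicon to pass from O3 to O8 in a single cyclic motion. As drawn, from left to right, this step is a 1,5-shift of a silyl group between the two oxygens of a silyl enol ether of a 1,3-dicarbonyl compound. Read from the left side of the drawing, Si7 is bound to O3 and O3 is bound to C1. C1 carries the methyl group and a double bond to C6. C6 is joined to C5, and C5 carries the ethyl group and a double bond to O8. In the drawn change, O8-Si7 forms and O3-Si7 breaks. C1-O3 rises to a double bond and C5-C6 rises to a double bond. O8-C5 drops to a single bond and C6-C1 drops to a single bond.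

The forecaster reasoned that silicon readily accepts a fifth contact, so the cyclic arrangement should let the new bond form while the old one goes. The forecaster judged the ethyl group and the methyl group nearly identical in electronic influence. Reactant and product should then lie close in energy, and the transition state should be central. The two oxygen-silicon distances would then be close to equal. In a bridging arrangement each contact should be stretched beyond a normal single bond. The forecaster guessed O3-Si7 to be slightly shorter than O8-Si7. For the height of the barrier, the forecaster judged silicon small and both oxygens good donors. The forecaster expected the delocalized chain to make the bond reorganization smooth. The forecaster reasoned from these points to its value for the barrier.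

The calculation locates a saddle point with a single imaginary frequency of 241i cm-1. How long are the two contacts there? Take the bond that is lost. The silyl group starts from an O3-Si7 distance of 1.72 Å at the reactant end of the path. The optimised saddle point has an O3-Si7 distance of 1.90 Å at the transition state. The forecast of 2.02 Å for O3-Si7 came out 0.12 Å too long, which counts as a hit. Now take the bond that is gained. The same saddle point has an O8-Si7 distance of 1.90 Å, and the other side of the path shows an O8-Si7 distance of 1.72 Å at the product end of the path. The blind forecast of 2.08 Å for O8-Si7 at the transition state came out 0.18 Å too long.

The next question is what the electrons have done at this point. Bond orders are Wiberg bond orders in the IAO basis and charges are IAO charges, at B3LYP-D3(BJ)/def2-SVP. The two contacts to silicon carry a bond order of 0.47 for O8-Si7 at the transition state and a bond order of 0.47 for O3-Si7. Along the carbon chain the saddle point has a bond order of 1.36 for C5-C6 and a bond order of 1.36 for C6-C1. The two carbon-oxygen bonds carry a bond order of 1.39 for C1-O3 and a bond order of 1.38 for O8-C5.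

Three atoms remain to be read, each at two points of the path. For the departing oxygen, the calculation pairs a charge of -0.53 e on O3 at the reactant end of the path with a charge of -0.47 e on O3 at the transition state. For the receiving oxygen, it pairs a charge of -0.44 e on O8 at the reactant end of the path with a charge of -0.48 e on O8 at the transition state. The migrating atom shows a charge of 0.87 e on Si7 at the reactant end of the path and a charge of 0.84 e on Si7 at the transition state.

How far has each bond come, and how does the motion divide? Of the stretching of the two forming and breaking bonds in the imaginary mode, O8-Si7 makes up 49%. O8-Si7 stands at 59% of its change in bond order at the transition state, and O3-Si7 stands at 41% of its change in bond order. On average the two forming and breaking bonds stand at 50% of their change in bond order. The blind forecast that the transition state would be central holds: the transition state is central.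

What remains is the energy of the step. The setting, unless another is named: electronic energy, M06-2X/def2-TZVP//B3LYP-D3(BJ)/def2-SVP, the gas phase, with a barrier measured from the minimum at the reactant end of the path. Between the two ends, the calculation gives a reaction energy of 0.4 kcal/mol at M06-2X/def2-TZVP//B3LYP-D3(BJ)/def2-SVP in the gas phase, in electronic energy, between the minima at the two ends of the path. Two continuum media come next, one for each solvent. Going from the gas phase to the SMD (solvation model based on density) continuum model of acetonitrile at B3LYP-D3(BJ)/def2-SVP, in electronic energy, lowers the barrier, counted from the reactant at its lowest located minimum, by 1.7 kcal/mol. Going from the gas phase to the SMD (solvation model based on density) continuum model of toluene at B3LYP-D3(BJ)/def2-SVP, in electronic energy, moves the barrier, counted from the reactant at its lowest located minimum, by 0.8 kcal/mol: the two values count as about the same. The last point is the gas-phase climb across the levels of theory. The barrier in electronic energy above the minimum at the reactant end of the path in the gas phase, always with the saddle point and the minima on both sides as optimised at B3LYP-D3(BJ)/def2-SVP, comes to 4.9 kcal/mol at B3LYP-D3(BJ)/def2-SVP, 5.7 kcal/mol at M06-2X/6-311+G(d,p), 3.7 kcal/mol at PBE0-D3(BJ)/def2-SVP, 5.4 kcal/mol at ωB97X-D/6-311+G(d,p) and 5.0 kcal/mol at M06-2X/def2-TZVP. The blind forecast of 17.0 kcal/mol for the barrier in electronic energy above the minimum at the reactant end of the path at M06-2X/def2-TZVP//B3LYP-D3(BJ)/def2-SVP in the gas phase came out 12.0 kcal/mol too high.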